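What did the forecaster have in front of it? Only the drawn structures, the list of bonds that change, and the question. No geometry, no energy, no frequency. I start from the same place.

The reactant is `FC(F)(F)O[C:5]([S:6][CH2:2][CH:8]=[CH2:3])=[CH2:9]`. The product is `FC(F)(F)O[C:5](=[S:6])[CH2:9][CH2:3][CH:8]=[CH2:2]`. I walk around the reacting atoms: C5, S6, C2, C8, C3, C9. C5 carries the trifluoromethoxy group, the sulfur S6 and the methylene end C9. S6 is joined to the allylic carbon C2, and C2 leads on to C8 and C3. The new bond is C9-C3, which forms. S6-C2 breaks. C5-S6 rises to a double bond. C2-C8 rises to a double bond. C9-C5 drops to a single bond. C8-C3 drops to a single bond. Six atoms, one loop of shifting bonds.

Now the forecast. The forecaster pictured all six atoms rearranging at once through a cyclic, chair-like arrangement. It reasoned that the oxygen on C5 should help the shift, and that the trifluoromethyl group on that oxygen would weaken this help. The forecaster argued that sulfur should make the breaking bond easy to stretch, so the climb would be eased compared with the oxygen analogue. The forecaster judged the driving force to be limited, so it expected nothing to pull the transition state toward the reactant side. The forecaster thought the new carbon-carbon contact would be long yet clearly interacting. It expected the bond to sulfur to be stretched further still, since it would start from a longer single bond. With both bonds thought to be about midway, the forecaster concluded that the transition state would sit centrally.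

I commit to that and move on to the calculated saddle point. Its reacting atoms form a ring of six atoms, a chair, and the path runs in one stage. It carries a single imaginary frequency of 389i cm-1.

I take the forming bond next. The optimised structure has C9-C3 measuring 2.17 Å at the transition state, on the way to C9-C3 measuring 1.55 Å at the product end of the path. For this distance, the blind forecast of 2.25 Å for C9-C3 at the transition state is 0.08 Å longer than the calculated value and counts as a hit.

Then the bond to sulfur. It starts with S6-C2 measuring 1.85 Å at the reactant end of the path, and the saddle point shows S6-C2 measuring 2.32 Å at the transition state. The forecast of 2.50 Å for S6-C2 is 0.18 Å longer than the calculated value.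

How far along is each bond? I need a convention: bond orders are Wiberg bond orders in the IAO basis and charges are IAO charges, at B3LYP-D3(BJ)/def2-SVP. At the saddle point I find a C9-C3 bond order of 0.39 at the transition state and an S6-C2 bond order of 0.48. Around the rest of the ring stand a C5-S6 bond order of 1.37, a C2-C8 bond order of 1.43 and a C9-C5 bond order of 1.48. The remaining one is a C8-C3 bond order of 1.48. In terms of progress, C9-C3 has covered 40% of the way to its product bond order, and S6-C2 has covered 51% of the way to its product bond order. I also note that on average the two forming and breaking bonds stand at 45% of their change in bond order. On where the saddle point sits, the blind forecast that the transition state would be central holds: this is a central transition state.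

What about the sulfur's charge? The path begins with S6 with a charge of 0.15 e at the reactant end of the path and reaches S6 with a charge of 0.00 e at the transition state.

Energies at last. The convention comes once: barriers are counted from the reactant at its lowest located minimum; unless something else is named they are given in electronic energy, in the gas phase, at ωB97X-D/def2-TZVP//B3LYP-D3(BJ)/def2-SVP. Across the step the calculation gives a reaction energy in electronic energy between the separate, relaxed molecules of the two sides at ωB97X-D/def2-TZVP//B3LYP-D3(BJ)/def2-SVP in the gas phase that comes to -10.4 kcal/mol. A check on the medium: going from the gas phase to the SMD (solvation model based on density) continuum model of acetonitrile at B3LYP-D3(BJ)/def2-SVP, in electronic energy, lowers the barrier, counted from the reactant at its lowest located minimum, by 1.4 kcal/mol. Another functional yields a barrier in electronic energy above the reactant at its lowest located minimum at ωB97M-V/def2-TZVP//B3LYP-D3(BJ)/def2-SVP in the gas phase that comes to 23.8 kcal/mol. The climb I came for is a barrier in electronic energy above the reactant at its lowest located minimum at ωB97X-D/def2-TZVP//B3LYP-D3(BJ)/def2-SVP in the gas phase that comes to 24.0 kcal/mol. The blind forecast of 23.0 kcal/mol for the barrier in electronic energy above the reactant at its lowest located minimum at ωB97X-D/def2-TZVP//B3LYP-D3(BJ)/def2-SVP in the gas phase lies 1.0 kcal/mol under the calculated value and counts as a hit.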